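Two bonds have to be made and none has to be broken in `CC(=O)c1cccc([C:3]#[N+:6][S-:2])c1.Br[C:8]#[CH:5]>>CC(=O)c1cccc(-[c:3]2[n:6][s:2][c:8](Br)[cH:5]2)c1`: the new ones are C3-C5 and S2-C8. Each of them joins one partner to the other. As drawn, from left to right, this step is a 1,3-dipolar cycloaddition of a nitrile sulfide to an alkyne.

Start with the structures. In `CC(=O)c1cccc([C:3]#[N+:6][S-:2])c1` a chain of three atoms hangs on the benzene ring: C3 is bonded to a ring carbon, a triple bond joins C3 to N6, and S2 sits at the far end, bonded to N6 alone. N6 carries the formal positive charge and S2 the formal negative one. The ring also bears an acetyl group, meta to the chain, and its atoms carry no labels because nothing happens to them in the drawing. In `[CH:5]#[C:8]Br` a triple bond joins C5 and C8; C8 carries the bromine and C5 the hydrogen.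

The drawing pairs the ends of the chain with the two alkyne carbons: C3 bonds to C5, the carbon with the hydrogen, and S2 bonds to C8, the carbon with the bromine. N6 gains no new partner and stays between C3 and S2. The product `CC(=O)c1cccc(-[c:3]2[cH:5][c:8](Br)[s:2][n:6]2)c1` holds a five-membered ring, with the bromine and the aryl group as its substituents. C3-N6 and C5-C8, drawn as triple bonds on the left, both lie inside that ring on the right.

To follow the path, energies and bond orders need their terms. The level is B3LYP-D3(BJ)/def2-SVP in the gas phase and the energies are given in electronic energy, unless something else is named; a barrier is counted from the complex of the two partners. By bond order is meant the Wiberg bond order in the IAO basis, by charge the IAO charge. How far apart are C3 and C5, and S2 and C8, at the opening of the stretch in which the bonds change? 2% into the stretch of the path in which the bonds change, the electronic energy at B3LYP-D3(BJ)/def2-SVP in the gas phase stands at 12.2 kcal/mol above the complex of the two partners; C3-C5 is 2.57 Å long (bond order 0.07), S2-C8 is 2.97 Å long (0.07).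

The next thing to place is the saddle point between the two ends. Where does the transition state lie? The transition state comes at 21% of the stretch of the path in which the bonds change. Judged by how far the bond changes have come, the transition state is early. The path has a single stage.

That leaves its height. How high is the barrier? The calculation gives a barrier in electronic energy above the complex of the two partners at B3LYP-D3(BJ)/def2-SVP in the gas phase that comes to 15.3 kcal/mol. Beside it stands a barrier in electronic energy above the complex of the two partners at ωB97M-V/def2-TZVP//B3LYP-D3(BJ)/def2-SVP in the gas phase that comes to 17.1 kcal/mol.

Past the saddle point, the same two pairs of atoms are the ones to watch. How long are C3-C5 and S2-C8 at the close of the stretch, and what bond orders do they carry? 98% into the stretch of the path in which the bonds change, the electronic energy at B3LYP-D3(BJ)/def2-SVP in the gas phase stands at 64.5 kcal/mol below the complex of the two partners; C3-C5 is 1.49 Å long (bond order 1.17), S2-C8 is 1.89 Å long (1.07).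

At 98% of that stretch the path is not yet at its end: the energy there lies 13.5 kcal/mol above the minimum at the product end of the path. The step as a whole comes with a reaction energy in electronic energy between the minima at the two ends of the path at B3LYP-D3(BJ)/def2-SVP in the gas phase that comes to -78.0 kcal/mol. This step's reaction energy is better taken from ωB97M-V/def2-TZVP, which on the same geometries gives -86.6 kcal/mol.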